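What sits on the reacting atoms of `CC(=O)[N-:6][N+:7](C)=[CH2:3].c1cc(C[C:5]#[CH:4])co1>>CC(=O)[N:6]1[N:7](C)[CH2:3][CH:4]=[C:5]1Cc1ccoc1`? In `[CH2:3]=[N+:7](C)[N-:6]C(C)=O`, N6 carries the formal negative charge and an acetyl group. Its neighbour N7 carries the formal positive charge and a methyl group, and N7 is double-bonded to the methylene carbon C3. In `[CH:4]#[C:5]Cc1ccoc1`, C4 is the terminal alkyne carbon, and C5 bears a methylene link to the furan ring. Two bonds must form, C3-C4 and N6-C5. C3-N7 drops to a single bond, and C4-C5 is drawn triple on the left and double on the right. The product holds a five-membered ring with two adjacent nitrogens. As drawn, from left to right, this step is a 1,3-dipolar cycloaddition of an azomethine imine to an alkyne.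

What should the barrier be, judged from the structures alone? The forecaster reasoned that the acetyl group would spread the negative charge into the carbonyl and leave the dipole less reactive. The forecaster argued that the furylmethyl substituent would give the alkyne no conjugative activation. The forecaster judged that the acetyl group would raise the barrier and that the alkyne would do little to lower it. For the reaction energy, the forecaster reasoned that two pi bonds would be traded for two new sigma bonds. The forecaster expected the lost delocalization of the dipole to take back part of that gain.

How high is the saddle point, and measured from where? The setting, unless another is named: electronic energy, ωB97M-V/def2-TZVP//B3LYP-D3(BJ)/def2-SVP, the gas phase, with a barrier measured from the separated molecules. The calculation arrives at a barrier of 12.5 kcal/mol at ωB97M-V/def2-TZVP//B3LYP-D3(BJ)/def2-SVP in the gas phase, in electronic energy, above the separated molecules. As for this height, the blind forecast of 18.0 kcal/mol for the barrier in electronic energy above the separated molecules at ωB97M-V/def2-TZVP//B3LYP-D3(BJ)/def2-SVP in the gas phase turned out 5.5 kcal/mol too high.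

Does that number survive once the nuclei are allowed to vibrate? Zero-point energy brings a barrier of 13.5 kcal/mol at ωB97M-V/def2-TZVP//B3LYP-D3(BJ)/def2-SVP in the gas phase, in electronic energy with zero-point energy, above the separated molecules. Enthalpy brings a barrier of 13.1 kcal/mol at ωB97M-V/def2-TZVP//B3LYP-D3(BJ)/def2-SVP in the gas phase, in enthalpy, above the separated molecules. The free energy of activation is the free-energy difference between the saddle point and the separated molecules at a given temperature and standard state. What is its value? The calculation reaches a barrier of 26.9 kcal/mol at ωB97M-V/def2-TZVP//B3LYP-D3(BJ)/def2-SVP in the gas phase, in free energy (harmonic, 1 atm), above the separated molecules. What happens if the low modes are handled differently? The value becomes a barrier of 27.5 kcal/mol at ωB97M-V/def2-TZVP//B3LYP-D3(BJ)/def2-SVP in the gas phase, in free energy (low modes after Grimme, 1 atm), above the separated molecules. And the standard state? That change alone brings a barrier of 25.0 kcal/mol at ωB97M-V/def2-TZVP//B3LYP-D3(BJ)/def2-SVP in the gas phase, in free energy (harmonic, 1 M), above the separated molecules. Both changes at once bring a barrier of 25.6 kcal/mol at ωB97M-V/def2-TZVP//B3LYP-D3(BJ)/def2-SVP in the gas phase, in free energy (low modes after Grimme, 1 M), above the separated molecules.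

Next, how much hangs on the method? Keeping the structures of the saddle point and of the minima on both sides as B3LYP-D3(BJ)/def2-SVP gave them, the barrier in electronic energy above the separated molecules in the gas phase is 6.7 kcal/mol at B3LYP-D3(BJ)/def2-SVP, 15.8 kcal/mol at B3LYP/6-31G(d), 10.6 kcal/mol at B3LYP-D3(BJ)/def2-TZVP, 9.5 kcal/mol at ωB97X-D/def2-SVP and 12.5 kcal/mol at ωB97M-V/def2-TZVP. Measured against the level of the geometries, each alternative has its own shift. Going from B3LYP-D3(BJ)/def2-SVP to B3LYP/6-31G(d)//B3LYP-D3(BJ)/def2-SVP, in electronic energy in the gas phase, raises the barrier, counted from the separated molecules, by 9.1 kcal/mol. Going from B3LYP-D3(BJ)/def2-SVP to B3LYP-D3(BJ)/def2-TZVP//B3LYP-D3(BJ)/def2-SVP, in electronic energy in the gas phase, raises the barrier, counted from the separated molecules, by 3.9 kcal/mol. Going from B3LYP-D3(BJ)/def2-SVP to ωB97X-D/def2-SVP//B3LYP-D3(BJ)/def2-SVP, in electronic energy in the gas phase, raises the barrier, counted from the separated molecules, by 2.8 kcal/mol.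

What does a surrounding medium do? The barrier, counted from the separated molecules, rises by 2.1 kcal/mol on the way from the gas phase into a conductor-like polarizable continuum model of acetonitrile, at B3LYP-D3(BJ)/def2-SVP, in electronic energy. The barrier, counted from the separated molecules, rises by 1.8 kcal/mol on the way from the gas phase into the SMD (solvation model based on density) continuum model of acetonitrile, at B3LYP-D3(BJ)/def2-SVP, in electronic energy. The barrier, counted from the separated molecules, rises by 1.2 kcal/mol on the way from the gas phase into a conductor-like polarizable continuum model of toluene, at B3LYP-D3(BJ)/def2-SVP, in electronic energy. The barrier, counted from the separated molecules, rises by 1.2 kcal/mol on the way from the gas phase into the SMD (solvation model based on density) continuum model of toluene, at B3LYP-D3(BJ)/def2-SVP, in electronic energy.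

Where does the step lead? The path has a -54.5 kcal/mol reaction energy at ωB97M-V/def2-TZVP//B3LYP-D3(BJ)/def2-SVP in the gas phase, in electronic energy, between the minima at the two ends of the path. It also has a -54.4 kcal/mol reaction energy at B3LYP-D3(BJ)/def2-SVP in the gas phase, in electronic energy, between the minima at the two ends of the path. The two sides show a -65.8 kcal/mol reaction energy at ωB97M-V/def2-TZVP//B3LYP-D3(BJ)/def2-SVP in the gas phase, in electronic energy, between the separate, relaxed molecules of the two sides. The blind forecast of -42.0 kcal/mol for the reaction energy in electronic energy between the separate, relaxed molecules of the two sides at ωB97M-V/def2-TZVP//B3LYP-D3(BJ)/def2-SVP in the gas phase turned out 23.8 kcal/mol too high.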